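The forecaster thought at once of a double hydrogen hand-over inside a ring. The drawn structures show what has to happen between `C[CH2:1][CH2:7]N` and `[NH:5]=[C:8]=O`. C7 carries the amino group and H7. Its neighbour C1 carries a methyl group and H1. On the other molecule, C8 sits between the oxygen and N5. C7-H7 breaks and C8-H7 forms; C1-H1 breaks and N5-H1 forms. The products are `C/C=C\N` and `NC=O`, and the reacting atoms form a ring of six at the transition state.

The forecaster reasoned that loosening two strong bonds to hydrogen in a single step would be costly. It thought that the new double bond would give back only part of that cost at the saddle point. The forecaster argued that the amino group on C7 should make H7 hydride-like, and it reasoned that C8 would be the natural place for such a hydrogen to go. H1 was expected to travel as the proton-like hydrogen toward N5. The forecaster judged that this division of roles should bring the cost down somewhat, yet it still expected a hard climb. The forecaster pictured both hydrogens roughly midway between the atom they leave and the atom they join, and it guessed a central transition state. C7-H7 was expected to be stretched but still within reach of C7, and N5-H1 was expected to be already fairly short.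

Now to the calculated result. For naming, partner A is `C[CH2:1][CH2:7]N`, which bears C1, H1, C7 and H7, and partner B is `[NH:5]=[C:8]=O`, which bears N5 and C8. The geometry comes before any energy. In the starting amine the optimised structure has C7-H7 at 1.11 Å at the reactant end of the path, and the saddle point shows C7-H7 at 1.72 Å at the transition state. On this hydride-side bond, the forecast of 1.40 Å for C7-H7 was 0.32 Å too short. The hydrogen that leaves C7 is found beside its new carbon, with C8-H7 at 1.20 Å. The other hydrogen is the next one to ask about. The same structure has C1-H1 at 1.20 Å and N5-H1 at 1.58 Å. The forecast of 1.30 Å for N5-H1 was 0.28 Å too short.

How far has each bond come in terms of bonding? A word on definitions is needed here: bond orders are Wiberg bond orders in the IAO basis and charges are IAO charges, at B3LYP-D3(BJ)/def2-SVP. By that count C7-H7 has covered 78% of the way to its product bond order at the transition state, and C8-H7 has covered 79% of the way to its product bond order. On the proton side, C1-H1 has covered 32% of the way to its product bond order, and N5-H1 has covered 28% of the way to its product bond order. Across the set, the four forming and breaking bonds have made 54% of their change in bond order on average. As to where the saddle point lies on the path, the blind forecast that the transition state would be central holds: the saddle point is central.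

What remains is the height of the climb. The convention is this: unless something else is named, an energy here is an electronic energy at ωB97M-V/def2-TZVP on geometries from B3LYP-D3(BJ)/def2-SVP in the gas phase, and a barrier is counted from the separated molecules. The geometry level itself yields a 43.2 kcal/mol barrier in electronic energy above the separated molecules at B3LYP-D3(BJ)/def2-SVP in the gas phase. With the larger basis, the calculation arrives at a 53.3 kcal/mol barrier in electronic energy above the separated molecules at ωB97M-V/def2-TZVP//B3LYP-D3(BJ)/def2-SVP in the gas phase. Against that figure, the blind forecast of 46.0 kcal/mol for the barrier in electronic energy above the separated molecules at ωB97M-V/def2-TZVP//B3LYP-D3(BJ)/def2-SVP in the gas phase was 7.3 kcal/mol too low.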